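`C/[N:3]=[CH:2]/C.C[C:4](=O)[OH:9]`

Which bonds have to be made and broken among C2, N3, C4 and O9 when you read this reaction from left to right: `C/[N:3]=[CH:2]/C.C[C:4](=O)[OH:9]>>C[N:3]([C:4](C)=O)[CH:2](C)[OH:9]`? This step is classed by the bonds that change in it: a carbon-nitrogen bond forms, a carbon-oxygen bond forms, a carbon-oxygen bond breaks and a carbon-nitrogen double bond becomes a single bond; the other members are steps that start from two molecules, taken from a public data set and computed anew, that share this pattern. Of a structure only the changing bonds, and which of them have an atom in common, decide on membership; 10 non-hydrogen atoms is the largest member's size.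

Start with the two molecules on the left. What is `C/[CH:2]=[N:3]/C`? It is an imine: C2 carries a methyl group and a hydrogen and is double-bonded to N3, and N3 carries a methyl group of its own. And `C[C:4](=O)[OH:9]`? That is acetic acid: C4 carries a methyl group, a carbonyl oxygen and the hydroxyl oxygen O9, and O9 carries the acid's hydrogen. Now put the labels to work. You join the imine nitrogen to the carbonyl carbon of the acid: N3-C4 forms. The hydroxyl oxygen has to part from C4, so C4-O9 breaks. Its new partner is the imine carbon, where C2-O9 forms. C2-N3 drops to a single bond. Where do the reacting atoms stand at the saddle point? C2, N3, C4 and O9 form a ring of four atoms there. What is new in the product? N3 now bears the acetyl group as an amide nitrogen, and C2 now bears O9 as a hydroxyl group.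

Gas phase, electronic energies, barriers from the separated molecules; the geometries come from B3LYP-D3(BJ)/def2-SVP. 48.4 kcal/mol at B3LYP-D3(BJ)/def2-SVP, 52.0 kcal/mol at ωB97M-V/def2-TZVP: this step's barrier moves by +3.6 kcal/mol between the two. For that change the class's median is +4.3 kcal/mol over 70 steps computed alike; eight of ten lie between +2.3 kcal/mol and +7.9 kcal/mol; this step lies inside that span. The barrier at ωB97M-V/def2-TZVP of a next step computed alike is estimated by its barrier at B3LYP-D3(BJ)/def2-SVP with the class's median added, give or take 3.6 kcal/mol: the sum lay that near in eight of ten or more of the steps counted. If nothing is added, this step's barrier at B3LYP-D3(BJ)/def2-SVP is 3.6 kcal/mol off the one at ωB97M-V/def2-TZVP; once the median is added the distance is 0.7 kcal/mol (the sum: 52.7 kcal/mol): within the allowance. The 70 steps counted include this step.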